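A: The forecaster pictured a four-centre fragmentation when it looked at `[H]/N=[CH:9]\[CH:1](O)[CH2:6][NH2:4]`. The forecaster reasoned that the amino nitrogen would swing over to the imine carbon. It thought that the four reacting atoms would sit in a ring at the transition state.

B: Let me read the drawing myself. In the reactant N4 is bonded to C6, C6 to C1, and C1 to C9. In the products `O[CH:1]=[CH2:6]` and `[H]/N=[CH:9]\[NH2:4]` the N4-C9 bond is new. C1-C9 breaks, and C6-N4 breaks as well. C1-C6 rises to a double bond. What did the forecaster say on the height of the barrier?

A: The forecaster argued that the amino group should be a good nucleophile and that the imine carbon should be electrophilic. It reasoned that a four-centre shift of this kind should be electronically forbidden, so it expected a barrier beyond thermal reach at room temperature.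

B: And the geometry?

A: The forecaster expected the new bond from nitrogen to the imine carbon to be well along at the transition state. It thought that the breaking carbon-carbon bond would be stretched but still partly there. The forecaster judged that making and breaking should both be roughly balanced, so it guessed a central transition state.

B: Then the saddle point itself. How long are the three bonds?

A: The calculation gives lengths of 1.53 Å for N4-C9 and 1.80 Å for C1-C9 and 1.97 Å for C6-N4 at the transition state.

B: Lengths alone say nothing on shares of change. What do bond orders mean here?

A: A word on definitions: charges are IAO charges and bond orders are Wiberg bond orders in the IAO basis, at B3LYP-D3(BJ)/def2-SVP on the data set's geometries. With that, the calculation gives a bond order of 0.87 for N4-C9 at the transition state and a bond order of 1.21 for C1-C6.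

B: How do the two breaking bonds stand?

A: By the calculation, the bond order of C1-C9 at the transition state, 0.59, is larger than that of C6-N4, 0.48.

B: How far has each bond come?

A: On the new bond: N4-C9 has made 73% of its change in bond order at the transition state. On the two that break: C1-C9 has made 40% of its change in bond order, and C6-N4 has made 54% of its change in bond order. So making runs ahead of breaking, where the forecaster had expected a rough balance. The calculation finds that the three forming and breaking bonds have made 56% of their change in bond order on average.

B: Now the energies. Under which convention?

A: For the energies, what follows is electronic energy at B3LYP-D3/TZVP in the gas phase wherever nothing else is named, with each barrier counted from the reactant as the data set optimised it on its own. The energies are the RGD1 data set's own, at B3LYP-D3/TZVP; the set assigned the saddle point to this reaction with a trained classifier and reports no path followed from it at a DFT level; bond orders and charges are ours, at B3LYP-D3(BJ)/def2-SVP on the data set's geometries.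

B: How high is the climb?

A: The calculation gives a 71.5 kcal/mol barrier in electronic energy at B3LYP-D3/TZVP in the gas phase (above the reactant as the data set optimised it on its own).

B: And the two sides against each other?

A: The calculation gives a reaction energy of 12.3 kcal/mol in electronic energy at B3LYP-D3/TZVP in the gas phase (between the molecules of the two sides, each as the data set optimised it on its own). For the way back it gives a reverse barrier of 59.2 kcal/mol in electronic energy at B3LYP-D3/TZVP in the gas phase (above the separate products, each as the data set optimised it on its own).

B: Take the guesses one at a time. The barrier?

A: On the barrier, the blind forecast of 55.0 kcal/mol for the barrier in electronic energy at B3LYP-D3/TZVP in the gas phase (above the reactant as the data set optimised it on its own) came out 16.5 kcal/mol too low.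

B: The new bond's length?

A: On that length, the blind forecast of 1.95 Å for N4-C9 at the transition state came out 0.42 Å too long.

B: The carbon-carbon bond?

A: There, the forecast of 2.15 Å for C1-C9 came out 0.35 Å too long.

B: And the position of the transition state?

A: On that point, the blind forecast that the transition state would be central holds: this is a central transition state.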